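`CC(=O)O[C:1]1=[CH:8][N:3](C)[C:4](=[O:7])[C:5]1=O`

A: Look at the groups first. The reactant is a five-membered ring. N3 carries a methyl group and sits beside C4, the carbonyl carbon that bears O7. C5 is a second carbonyl carbon, and it links C4 to C1. C1 bears the acetoxy group and has a double bond to C8.

B: Show me the step.

A: As drawn: `CC(=O)O[C:1]1=[CH:8][N:3](C)[C:4](=[O:7])[C:5]1=O>>CC(=O)O[C:1](/[CH:8]=[N:3]/C)=[C:5]=O.[C-:4]#[O+:7]`. As drawn, from left to right, this step is a loss of carbon monoxide from a pyrrole-2,3-dione to an imidoylketene.

B: Which bonds change?

A: N3-C4 and C4-C5 break, so C4 leaves with O7. Then N3-C8 rises to a double bond, C5-C1 rises to a double bond, C4-O7 rises to a triple bond and C1-C8 drops to a single bond.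

B: What would one expect from the structures alone?

A: The forecaster reasoned that the adjacent carbonyls repelled each other through their dipoles and that the departing molecule was very stable. It reasoned that two sigma bonds would go and, outside the departing molecule, only the pi systems of a ketene and an imine would be gained. On balance the reaction should cost energy.

B: And the height of the barrier?

A: The forecaster reasoned that two bonds had to stretch and that the ring had to twist for C4 to leave. It thought conjugation through N3 and the acetoxy group should ease the climb somewhat.

B: Now the calculation.

A: The setting, unless another is named: electronic energy, ωB97M-V/def2-TZVP//B3LYP-D3(BJ)/def2-SVP, the gas phase, with a barrier measured from the reactant at its lowest located minimum. The calculation finds a barrier of 44.9 kcal/mol at ωB97M-V/def2-TZVP//B3LYP-D3(BJ)/def2-SVP in the gas phase, in electronic energy, above the reactant at its lowest located minimum. The blind forecast of 36.0 kcal/mol for the barrier in electronic energy above the reactant at its lowest located minimum at ωB97M-V/def2-TZVP//B3LYP-D3(BJ)/def2-SVP in the gas phase turned out 8.9 kcal/mol too low.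

B: How does that number behave across methods?

A: One set of structures, the saddle point and the minima on both sides as optimised at B3LYP-D3(BJ)/def2-SVP, gives a barrier in electronic energy above the reactant at its lowest located minimum in the gas phase of 48.0 kcal/mol at B3LYP-D3(BJ)/def2-SVP, 41.9 kcal/mol at B3LYP-D3(BJ)/def2-TZVP, 47.9 kcal/mol at M06-2X/6-31G(d), 45.8 kcal/mol at M06-2X/def2-TZVP and 44.9 kcal/mol at ωB97M-V/def2-TZVP.

B: And against the level of the geometry?

A: From B3LYP-D3(BJ)/def2-SVP to B3LYP-D3(BJ)/def2-TZVP//B3LYP-D3(BJ)/def2-SVP the barrier, counted from the reactant at its lowest located minimum, falls by 6.1 kcal/mol; both barriers are in electronic energy in the gas phase.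

B: The other functional, with its two basis sets?

A: From B3LYP-D3(BJ)/def2-SVP to M06-2X/6-31G(d)//B3LYP-D3(BJ)/def2-SVP the barrier, counted from the reactant at its lowest located minimum, moves by 0.1 kcal/mol: the two values count as about the same; both barriers are in electronic energy in the gas phase. From B3LYP-D3(BJ)/def2-SVP to M06-2X/def2-TZVP//B3LYP-D3(BJ)/def2-SVP the barrier, counted from the reactant at its lowest located minimum, falls by 2.2 kcal/mol; both barriers are in electronic energy in the gas phase.

B: What do the continuum models do?

A: Going from the gas phase to a conductor-like polarizable continuum model of acetonitrile at B3LYP-D3(BJ)/def2-SVP, in electronic energy, raises the barrier, counted from the reactant at its lowest located minimum, by 4.0 kcal/mol. Going from the gas phase to the SMD (solvation model based on density) continuum model of acetonitrile at B3LYP-D3(BJ)/def2-SVP, in electronic energy, raises the barrier, counted from the reactant at its lowest located minimum, by 5.8 kcal/mol.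

B: And the second solvent?

A: Going from the gas phase to a conductor-like polarizable continuum model of toluene at B3LYP-D3(BJ)/def2-SVP, in electronic energy, raises the barrier, counted from the reactant at its lowest located minimum, by 2.2 kcal/mol. Going from the gas phase to the SMD (solvation model based on density) continuum model of toluene at B3LYP-D3(BJ)/def2-SVP, in electronic energy, raises the barrier, counted from the reactant at its lowest located minimum, by 3.9 kcal/mol.

B: Where does the step lead?

A: The step carries a 33.2 kcal/mol reaction energy at ωB97M-V/def2-TZVP//B3LYP-D3(BJ)/def2-SVP in the gas phase, in electronic energy, between the minima at the two ends of the path. The calculation also has a 42.1 kcal/mol reaction energy at B3LYP-D3(BJ)/def2-SVP in the gas phase, in electronic energy, between the minima at the two ends of the path. Another count yields a 34.2 kcal/mol reaction energy at ωB97M-V/def2-TZVP//B3LYP-D3(BJ)/def2-SVP in the gas phase, in electronic energy, between the separate, relaxed molecules of the two sides. The blind forecast of 7.0 kcal/mol for the reaction energy in electronic energy between the separate, relaxed molecules of the two sides at ωB97M-V/def2-TZVP//B3LYP-D3(BJ)/def2-SVP in the gas phase turned out 27.2 kcal/mol too low.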